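`[BH3-:4][NH3+:6].Fc1c(F)c(F)c([C:7](C(F)(F)F)=[O:8])c(F)c1F>>[BH2:4][NH2:6].Fc1c(F)c(F)c([C@H:7](C(F)(F)F)[OH:8])c(F)c1F`

`[BH3-:4][NH3+:6].COc1cccc([C:7](C(F)(F)F)=[O:8])c1>>[BH2:4][NH2:6].COc1cccc([C@@H:7](C(F)(F)F)[OH:8])c1`

Taken from left to right as drawn, the one reaction is a transfer of two hydrogens from an amine borane to a carbonyl group and so is the other.

The single change between the two structures is the aryl group on C7: the pentafluorophenyl member carries a phenyl ring with fluorine on all five free ring carbons, and the 3-methoxyphenyl member carries a phenyl ring with one methoxy group, separated by one ring carbon from the carbon joined to C7. In each member the left-hand side holds two molecules, the amine borane and a ketone. In the amine borane, B4 is bonded to N6 and bears H4 and a formal negative charge, while N6 bears H6 and a formal positive charge. In the ketone, C7 is doubly bonded to O8 and also bears a trifluoromethyl group and the aryl group. The right-hand side holds two molecules as well: an uncharged aminoborane, with two hydrogens each on B4 and N6, and a secondary alcohol. The bonds H4-C7 and H6-O8 are new there; B4-H4 and H6-N6 are gone, and C7-O8 drops to a single bond. On both sides the changed group sits directly on C7, an atom whose bonds change. The fluorine atoms and the methoxy group lie further off, on the ring.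

Either member's reaction energy is a difference between the separate, relaxed molecules of the two sides: right-hand side less left-hand side; lower means more negative or less positive, and a lower member is named only where the two differ by more than 1.0 kcal/mol; at neither level is a structure relaxed again: reactants and products stand as optimised at B3LYP-D3(BJ)/def2-SVP; the four reaction energies are electronic energies, computed for the gas phase. Taken at B3LYP-D3(BJ)/def2-SVP, the reaction energy is -31.4 kcal/mol in the pentafluorophenyl member's case and -23.2 kcal/mol in the 3-methoxyphenyl member's: a difference of 8.2 kcal/mol, and the pentafluorophenyl member lies lower. The reaction energies at B3LYP-D3(BJ)/def2-TZVP are -31.7 kcal/mol (the pentafluorophenyl member) and -23.7 kcal/mol (the 3-methoxyphenyl member), so that the pentafluorophenyl member lies 8.0 kcal/mol lower. Run the 3-methoxyphenyl member's reaction forwards and the pentafluorophenyl member's backwards, on paper: the energy of that exchange is the 3-methoxyphenyl member's reaction energy less the pentafluorophenyl member's. The pentafluorophenyl member's reaction energy shifts by -0.3 kcal/mol between B3LYP-D3(BJ)/def2-SVP and B3LYP-D3(BJ)/def2-TZVP; the 3-methoxyphenyl member's shifts by -0.5 kcal/mol; the difference between the two changes by 0.2 kcal/mol, from +8.2 kcal/mol to +8.0 kcal/mol. For 271 pairs from 249 reactions of the class, a pair's difference changes by a median of 0.4 kcal/mol, against 0.5 kcal/mol for a reaction energy alone, both as sizes; in eight pairs out of ten the change is 1.0 kcal/mol or less; a lower member can be named at B3LYP-D3(BJ)/def2-SVP in 198 pairs: at B3LYP-D3(BJ)/def2-TZVP the same member is lower in 187, the other in none, and the call is too close in 11; that count includes this pair. Looking ahead to the next pair of this class, take the difference at B3LYP-D3(BJ)/def2-TZVP to be its value at B3LYP-D3(BJ)/def2-SVP: within 1.0 kcal/mol of that value eight times out of ten; in 187 of the 198 ranked pairs the lower member stays the same; single reaction energies are shifted more, but less than twice as much: 0.5 kcal/mol against 0.4 kcal/mol in the median; agreement between the two settings is counted; the accuracy of either level is a separate matter. Carried over unchanged, this pair's difference would be off by 0.2 kcal/mol, within the 1.0 kcal/mol allowed; and the pentafluorophenyl member keeps the lower reaction energy from B3LYP-D3(BJ)/def2-SVP to B3LYP-D3(BJ)/def2-TZVP.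

How often such an estimate holds was counted on some computed cases of the class; for further cases it may hold less often.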